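`C[Si](C)(C)C[C@@H:6]1[CH2:4][CH:2]=[N:1]1`

The bonds C4-C6, C2-C4, N1-C6 and C2-N1 are the ones to be made and broken in `C[Si](C)(C)C[C@@H:6]1[CH2:4][CH:2]=[N:1]1>>C[Si](C)(C)C/[CH:6]=[N:1]\[CH:2]=[CH2:4]`. As drawn, from left to right, this step is a four-electron ring opening of a 1-azetine.

The reactant is a four-membered ring that holds one nitrogen and three carbons. Its ring path runs from N1 to C2, C4 and C6 and back to N1, with a double bond between N1 and C2 and single bonds along the other three sides. C2 bears one hydrogen. C4 is a methylene carbon and bears two hydrogens. C6 is a stereocentre: it bears one hydrogen and a trimethylsilylmethyl group, in which a methylene carbon links C6 to a silicon atom carrying three methyl groups. N1 bears no hydrogen and no substituent, and its two neighbours are C2 and C6. The silicon atom stands two bonds from C6, outside the ring, and none of its bonds is among those that change. No atom carries a formal charge on either side of the arrow.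

C4-C6 breaks, and this one cut opens the ring. In the same step, C2-C4 rises to a double bond, N1-C6 rises to a double bond and C2-N1 drops to a single bond. The product is an open chain with two new double bonds joined through N1. C4 is now a terminal methylene carbon, C2 bears one hydrogen and links that methylene end to N1, and C6 is a trigonal carbon bearing one hydrogen and the trimethylsilylmethyl group. As drawn, that group and C2 stand cis across N1-C6.

Electronic energies in the gas phase, barriers from the reactant at its lowest located minimum; both levels on geometries from B3LYP-D3(BJ)/def2-SVP. At B3LYP/def2-SVP this step's barrier is 37.7 kcal/mol, at B3LYP-D3(BJ)/def2-SVP 37.4 kcal/mol: a move by -0.3 kcal/mol. Eight of ten of the 328 steps of its class computed alike show a move between -1.3 kcal/mol and +0.3 kcal/mol, with a median of -0.3 kcal/mol: this step lies inside that span. A small median move, -0.3 kcal/mol: on a next step of this class computed alike allow for 1.0 kcal/mol around the barrier at B3LYP/def2-SVP with the median added: so near the sum came to the barrier at B3LYP-D3(BJ)/def2-SVP in eight of ten or more of these steps. On this step itself 37.7 kcal/mol with the median added gives 37.4 kcal/mol, 0.0 kcal/mol from the 37.4 kcal/mol at B3LYP-D3(BJ)/def2-SVP: within that allowance.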